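The question is what the step `C/[C:9]([CH3:1])=[C:2](\C)[CH-:3][N+:10]#[C:8]c1c(F)c(F)c(F)c(F)c1F>>C[C:9](=[CH2:1])/[C:2](C)=[CH:3]\[N:10]=[CH:8]\c1c(F)c(F)c(F)c(F)c1F` does to its bonds, from the drawn structures to its barrier and its end point.

H1 sits on C1, a methyl carbon attached to C9. C9 also carries a second methyl group and is double-bonded to C2, which bears a third methyl group and C3. C3 holds the formal negative charge and one hydrogen, and is joined to N10, which holds the formal positive charge and is triply bonded to C8. C8 bears a phenyl ring with five fluorine atoms. C1 and C8 are the two ends of the chain C1, C9, C2, C3, N10, C8.

The step drawn here, read from left to right, is a [1,6] shift of hydrogen from a methyl group, cis to the dipole on the far carbon of the vinyl group, to the nitrile carbon of a C-vinyl nitrile ylide, giving a 2-azatriene.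

Reading the two sides of the drawing, H1-C8 forms and H1-C1 breaks. C1-C9 rises to a double bond, C9-C2 drops to a single bond, C2-C3 rises to a double bond, and N10-C8 drops from a triple to a double bond.

Three things stay open: how far H1 has travelled at the transition state, what the carbon chain is doing by then, and how high the step lies. Here by bond order is meant the Wiberg bond order in the IAO basis, by charge the IAO charge, at B3LYP-D3(BJ)/def2-SVP.

The optimised reactant end has an H1-C1 distance of 1.11 Å at the reactant end of the path, and the product end has an H1-C8 distance of 1.10 Å at the product end of the path. The transition state between them has 1.45 Å for H1-C8 and 1.28 Å for H1-C1 at the transition state. H1-C8 at the transition state, 1.45 Å, is longer than H1-C1, 1.28 Å.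

How far has each of these two bonds come? H1-C8 has covered 39% of the way to its product bond order at the transition state, and H1-C1 has covered 41% of the way to its product bond order. In the calculation, at the transition state, H1-C1 and H1-C8 are about equally far along, with a synchronicity of 0.99 at the transition state.

Does H1 carry a different charge in flight? It has a charge of 0.13 e on H1 at the reactant end of the path and a charge of 0.13 e on H1 at the transition state.

The chain at the transition state shows a bond order of 1.23 for C1-C9, a bond order of 1.27 for C2-C3 and a bond order of 1.49 for C9-C2.

Where does this point lie between reactant and product? The saddle point is central, and the path runs in one stage.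

Now the energies. Here energies are given in electronic energy at ωB97M-V/def2-TZVP//B3LYP-D3(BJ)/def2-SVP in the gas phase and a barrier is counted from the minimum at the reactant end of the path, unless something else is named.

The climb to the saddle point comes out as a 13.4 kcal/mol barrier above the minimum at the reactant end of the path, in electronic energy at ωB97M-V/def2-TZVP//B3LYP-D3(BJ)/def2-SVP in the gas phase.

The step ends with a -25.1 kcal/mol reaction energy between the minima at the two ends of the path, in electronic energy at ωB97M-V/def2-TZVP//B3LYP-D3(BJ)/def2-SVP in the gas phase.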